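The bonds to be made and broken in this step carry the atom labels of `COC(=O)[c:7]1c(=O)o[cH:5][cH:2][cH:1]1.CNC(=O)[CH:9]=[CH2:6]>>CNC(=O)[C@H:9]1[C@:7]2(C(=O)OC)C(=O)O[C@@H:5]([CH:2]=[CH:1]2)[CH2:6]1`. The step drawn here, read from left to right, is a Diels-Alder reaction of a 2-pyrone with an alkene. The pyrone `COC(=O)[c:7]1[cH:1][cH:2][cH:5]oc1=O` is a six-membered lactone ring: C7, the lactone carbonyl carbon, the ring oxygen, C5, C2 and C1. C7 carries the methyl ester group and is bonded to the lactone carbonyl carbon, C5 is bonded to the ring oxygen, and C5, C2 and C1 each carry one hydrogen. The alkene `[CH2:6]=[CH:9]C(=O)NC` is acrylamide with a methyl group on nitrogen: C9 bears the amide carbonyl carbon and one hydrogen, and C6 is the methylene end. Two bonds form, C7-C9 and C5-C6, and no pair of bonded atoms comes apart. Written with localised double bonds, the pyrone has them between C7 and C1 and between C2 and C5. C7-C1 and C2-C5 each drop to a single bond, C1-C2 rises to a double bond, and C9-C6 drops to a single bond. The product `CNC(=O)[C@@H:9]1[CH2:6][C@@H:5]2[CH:2]=[CH:1][C@@:7]1(C(=O)OC)C(=O)O2` is a bridged bicycle in which three two-atom bridges join C7 and C5: C1 and C2, the lactone carbonyl carbon and the ring oxygen, and C9 and C6. C7 has four carbon neighbours: C1, C9, the ester carbon and the lactone carbonyl carbon. C5 has the ring oxygen, C2, C6 and one hydrogen as neighbours, and C9 has the amide carbonyl carbon, C7, C6 and one hydrogen. The product is drawn with a defined configuration at C5, C7 and C9. A reaction energy is the difference between the separate, relaxed molecules of the two sides; both levels are run on one set of geometries, from B3LYP-D3(BJ)/def2-SVP; the comparison is of electronic energies in the gas phase. This step's reaction energy reads -30.0 kcal/mol at B3LYP-D3(BJ)/def2-SVP and -21.6 kcal/mol at B3LYP-D3(BJ)/def2-TZVP: the reaction energy shifts by +8.4 kcal/mol. Within the class, over 317 counted steps, the same change of level shifts the reaction energy by +7.0 kcal/mol in the median, by +6.2 kcal/mol to +8.4 kcal/mol in eight of ten; among those counted, this step lies at the upper end of that span. For a further step in this class, its reaction energy at B3LYP-D3(BJ)/def2-SVP plus 7.0 kcal/mol stands for the one at B3LYP-D3(BJ)/def2-TZVP; the margin is 1.4 kcal/mol, that span's farthest reach from its median; it is the shift's spread that the margin measures: how near either level comes to the true value is another matter. Worked on this step, -30.0 kcal/mol plus 7.0 kcal/mol makes -23.0 kcal/mol, against -21.6 kcal/mol at B3LYP-D3(BJ)/def2-TZVP; the difference, 1.4 kcal/mol, is inside the margin. This step's reaction energy is better taken from ωB97M-V/def2-TZVP, which on the same geometries gives -34.3 kcal/mol.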